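Let us begin with what the forecaster has on the board: the structures, the bonds that change, the level, the medium and the question. It has no number from the calculation. The step in front of it is `COC(=O)[C:8]([C:9](C(=O)C(F)(F)F)=[CH2:2])=[N+:1]=[N-:6]>>COC(=O)[C:8]1=[C:9](C(=O)C(F)(F)F)[CH2:2][N:6]=[N:1]1`.

The step drawn here, read from left to right, is a 1,5-electrocyclisation of a vinyldiazo compound to a 3H-pyrazole.

Let us read the drawing slowly. On the left, C8 carries the ester group and the diazo group, with N1 bound to C8 and N6 at the open end. C9 carries the trifluoroacetyl group and a double bond to the methylene end C2. The product on the right holds a five-membered ring. Walking round that ring we meet C8, C9, C2, N6 and N1. The new bond is C2-N6, and no bond is drawn as breaking. C2-C9 and C8-N1 drop to single bonds, and C9-C8 rises to a double bond.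

What would somebody expect from this drawing alone? The forecaster reasoned that the ester group on C8 should make the diazo group reluctant to give up its linear shape, and that this should raise the barrier. It argued that the trifluoroacetyl group would stabilise the new ring double bond in the product. The forecaster judged that trading the diazo function for a cyclic azo unit and a conjugated ring should give the closure a thermodynamic pull. It concluded that this pull and the lack of any bond breaking would hold the barrier down. The forecaster expected the forming C2-N6 bond at the transition state to lie between the nonbonded separation and the final single bond. It pictured the ring as partly formed and the diazo unit as still linear, and it concluded that the transition state would be central.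

Now we turn to the calculation, and the forming bond is the natural place to start. The calculation has C2-N6 at 2.15 Å at the transition state. The forecast of 2.20 Å for C2-N6 came out 0.05 Å too long, which counts as a hit. The path then ends with C2-N6 at 1.46 Å at the product end of the path.

Next we ask how the electrons are shared out along the path. By bond order is meant the Wiberg bond order in the IAO basis, by charge the IAO charge, at B3LYP-D3(BJ)/def2-SVP. We take the two atoms of the new bond, one at a time. At the methylene end we set C2 with a charge of -0.27 e at the reactant end of the path beside C2 with a charge of -0.31 e at the transition state. At the terminal nitrogen the board shows N6 with a charge of -0.05 e at the reactant end of the path beside N6 with a charge of -0.05 e at the transition state.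

Now the bond orders go up on the board. The new link carries a bond order of 0.47 for C2-N6. Along the carbon chain we write down a bond order of 1.38 for C9-C8 and a bond order of 1.39 for C2-C9. In the nitrogen pair we find a bond order of 2.14 for N1-N6. C2-N6 has covered 43% of the way to its product bond order. Along the path the bonds change in one stage.

Where the transition state sits on the path is the next line on the board. The blind forecast that the transition state would be central holds: the transition state is central.

That leaves the energies. Barriers are counted from the reactant at its lowest located minimum; unless something else is named they are given in free energy (low modes after Grimme, 1 M), in the gas phase, at ωB97M-V/def2-TZVP//B3LYP-D3(BJ)/def2-SVP. For the step from end to end the calculation assigns a reaction energy in free energy (low modes after Grimme, 1 M) between the separate, relaxed molecules of the two sides at ωB97M-V/def2-TZVP//B3LYP-D3(BJ)/def2-SVP in the gas phase that comes to -4.2 kcal/mol. Then comes the climb itself, where the calculation arrives at a 28.7 kcal/mol barrier in free energy (low modes after Grimme, 1 M) above the reactant at its lowest located minimum at ωB97M-V/def2-TZVP//B3LYP-D3(BJ)/def2-SVP in the gas phase. The blind forecast of 21.0 kcal/mol for the barrier in free energy (low modes after Grimme, 1 M) above the reactant at its lowest located minimum at ωB97M-V/def2-TZVP//B3LYP-D3(BJ)/def2-SVP in the gas phase came out 7.7 kcal/mol too low.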